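What are the two sides of the step `COC(OC)[CH2:3][CH2:9][O:4][CH:2]=[O:6]>>COC(OC)[CH:3]=[CH2:9].[O:4]=[CH:2][OH:6]`, and which bonds change between them?

The ring of six reacting atoms in which the bonds change runs C3, C9, O4, C2, O6, H3. The step drawn here, read from left to right, is an ester pyrolysis (syn elimination of an acid from a carboxylic or carbonic ester).

The reactant, `COC([CH2:3][CH2:9][O:4][CH:2]=[O:6])OC`, is a formate ester: O4 links the formyl carbon C2 to a chain of two methylene carbons, C9 and C3, and that chain ends in a dimethyl acetal carbon. The product side holds two molecules. One is `C=CC(OC)OC`, the dimethyl acetal of acrolein. The other is `O=CO`, formic acid.

New on the product side is H3-O6, which puts H3 on the carbonyl oxygen of the ester. Gone are H3-C3 and C9-O4, the bond that tied the chain to the ester oxygen. C3-C9 rises to a double bond. O4-C2 rises to a double bond and C2-O6 drops to a single bond: O6, the carbonyl oxygen of the ester, becomes the hydroxyl oxygen of the acid, and O4 becomes its carbonyl oxygen.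

At the reacting atoms, C3 carries the acetal carbon and, beside H3, one further hydrogen. C9 carries two hydrogens. C2 carries one hydrogen and no alkyl group.

A reaction energy here is the product side's energy less the reactant side's, taken between the separate, relaxed molecules of the two sides; the class is one in which one molecule becomes two; the level is B3LYP-D3(BJ)/def2-SVP in the gas phase, for geometries and harmonic frequencies too. In electronic energy the reaction energy is 21.9 kcal/mol, with zero-point energy 18.3 kcal/mol: this step's correction comes to -3.6 kcal/mol. Zero-point energy is what vibrations hold even at absolute zero; where one molecule splits, some of its vibrations turn into translation and rotation of the two parts, which takes from the product side's zero-point energy. Whatever the class, over 8,144 computed steps in which one molecule becomes two, the largest with 24 non-hydrogen atoms, -3.8 kcal/mol is the median correction, and from -5.0 kcal/mol to -2.4 kcal/mol lie four in five; for a step whose class is not counted, that gives: electronic reaction energy less 3.8 kcal/mol, margin 1.4 kcal/mol. -3.0 kcal/mol is the median correction of 226 counted steps of this one class; four in five of them lie from -3.5 kcal/mol to -2.4 kcal/mol; this step's own correction lies under that range. With the class known, take 3.0 kcal/mol off a further step's electronic reaction energy to get the one with zero-point energy, with a margin of 0.6 kcal/mol (how far that range reaches from its median); the two margins come from how far the corrections scatter; the error of the level itself is in neither. Here the rule by the count of molecules yields 18.1 kcal/mol and the calculation 18.3 kcal/mol: a gap of 0.2 kcal/mol, inside that rule's margin of 1.4 kcal/mol. The class's rule, worked likewise: 21.9 kcal/mol less 3.0 kcal/mol gives 18.9 kcal/mol, 0.6 kcal/mol from the computed 18.3 kcal/mol, inside the class's margin of 0.6 kcal/mol; on this step the rule by the count of molecules is the closer of the two; since the class's margin is the longer side of the class's range, a step beyond the end nearer the median can still lie inside that margin.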